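The bonds to make in `C[Si](C)(C)C[N:9]=[N+:8]=[N-:3].O=C[CH:2]=[CH2:5]>>C[Si](C)(C)C[N:9]1[N:8]=[N:3][C@@H:2](C=O)[CH2:5]1` are N9-C5 and N3-C2. No bond is drawn as breaking outright. C5-C2 drops to a single bond, and N9-N8 drops to a single bond. N9 carries the trimethylsilylmethyl group and N3 is the open end of the azide chain, with N8 between them; N8 holds the formal plus charge and N3 the formal minus charge. On the alkene, C2 carries the aldehyde group and C5 is the methylene end. Closing both new bonds gives a ring of five atoms in the product, N9, N8, N3, C2 and C5, and the formal charges are gone.

As drawn, from left to right, this step is a 1,3-dipolar cycloaddition of an azide to an alkene.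

The saddle point and the minima on both sides were optimised at B3LYP-D3(BJ)/def2-SVP. At that saddle point the reacting atoms form a ring of five atoms, and the arrangement is s-cis: the oxygen of the carbonyl group on C2 is on the same side of its bond to C2 as the double bond C5-C2. The other two levels in these notes are single points on those structures. What do I want to keep from this? How high is the barrier at each level, how far apart do the levels put it, and where does the product land at each of them? The setting, unless another is named: electronic energy, B3LYP-D3(BJ)/def2-SVP, the gas phase, with a barrier measured from the separated molecules.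

Start with the shifts. Going from B3LYP-D3(BJ)/def2-SVP to M06-2X/6-31G(d)//B3LYP-D3(BJ)/def2-SVP, in electronic energy in the gas phase, raises the barrier, counted from the separated molecules, by 4.0 kcal/mol. For the other single-point level, going from B3LYP-D3(BJ)/def2-SVP to PBE0-D3(BJ)/def2-TZVP//B3LYP-D3(BJ)/def2-SVP, in electronic energy in the gas phase, raises the barrier, counted from the separated molecules, by 4.7 kcal/mol. As for the barriers themselves, one set of structures, the saddle point and the minima on both sides as optimised at B3LYP-D3(BJ)/def2-SVP, gives a barrier in electronic energy above the separated molecules in the gas phase of 5.4 kcal/mol at B3LYP-D3(BJ)/def2-SVP, 9.4 kcal/mol at M06-2X/6-31G(d) and 10.1 kcal/mol at PBE0-D3(BJ)/def2-TZVP.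

Now the two ends of the path, in the same order of levels. The geometry's own level comes with a -27.3 kcal/mol reaction energy at B3LYP-D3(BJ)/def2-SVP in the gas phase, in electronic energy, between the separate, relaxed molecules of the two sides. Next comes a -34.1 kcal/mol reaction energy at M06-2X/6-31G(d)//B3LYP-D3(BJ)/def2-SVP in the gas phase, in electronic energy, between the separate, relaxed molecules of the two sides. Closing the list is a -30.0 kcal/mol reaction energy at PBE0-D3(BJ)/def2-TZVP//B3LYP-D3(BJ)/def2-SVP in the gas phase, in electronic energy, between the separate, relaxed molecules of the two sides.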